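A: The forecaster thought of a concerted sigmatropic shift as soon as it saw an oxide oxygen beside an allyl unit.

B: What do the structures themselves show?

A: The reactant is `CCC(=O)/[CH:2]=[CH:5]/[CH2:1][N+:4](C)(C)[O-:7]`. N4 carries a formal positive charge and two methyl groups, O7 carries a formal negative charge, and N4 is joined to C1. A ketone sits on C2. The product is `CCC(=O)[C@H:2]([CH:5]=[CH2:1])[O:7][N:4](C)C`. In it C2-O7 is a new bond and C1-N4 is lost. C5-C1 rises to a double bond, and C2-C5 drops to a single bond. The nitrogen-oxygen bond stays.

B: And how was the motion pictured?

A: The forecaster reasoned that O7 would swing over the allyl unit to reach C2. C1-N4 would break in that same motion.

B: What did it make of the substituents?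

A: The forecaster argued that the oxide oxygen should be a strong nucleophile in a high-energy, charge-separated reactant. It also reasoned, mistakenly, that the ketone should make C2 electrophilic; the electrophilic end of an enone's alkene is the β carbon, here C5. On the forecaster's premise, the supposed polarisation should lower the barrier relative to an unsubstituted allyl case. It expected the s-cis enone to keep its conjugation into the transition state, and that should help. The product would lose that conjugation, so the driving force should be moderate.

B: And the geometry it settled on?

A: The forecaster pictured both partial bonds as long and matched in progress. The forming bond should be slightly longer than the breaking one. It judged that the transition state should look like neither end of the path, which would make it central.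

B: Now the calculation. On what footing do its energies stand?

A: The level is ωB97M-V/def2-TZVP//B3LYP-D3(BJ)/def2-SVP in the gas phase and the energies are given in electronic energy, unless something else is named; a barrier is counted from the minimum at the reactant end of the path.

B: How high is the climb?

A: The calculation gives a 19.6 kcal/mol barrier in electronic energy above the minimum at the reactant end of the path at ωB97M-V/def2-TZVP//B3LYP-D3(BJ)/def2-SVP in the gas phase. The blind forecast of 19.0 kcal/mol for the barrier in electronic energy above the minimum at the reactant end of the path at ωB97M-V/def2-TZVP//B3LYP-D3(BJ)/def2-SVP in the gas phase came out 0.6 kcal/mol too low, which counts as a hit.

B: And the energy of the step as a whole?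

A: The step comes with a reaction energy in electronic energy between the minima at the two ends of the path at ωB97M-V/def2-TZVP//B3LYP-D3(BJ)/def2-SVP in the gas phase that comes to -10.3 kcal/mol.

B: Now the bonds. What happens to the bond that breaks?

A: The optimised structures have C1-N4 at 1.55 Å at the reactant end of the path and C1-N4 at 2.21 Å at the transition state. The forecast of 2.10 Å for C1-N4 came out 0.11 Å too short, which counts as a hit.

B: And the bond that forms?

A: Here the path gives C2-O7 at 1.42 Å at the product end of the path and C2-O7 at 2.26 Å at the transition state. The forecast of 2.15 Å for C2-O7 came out 0.11 Å too short, which counts as a hit.

B: Lengths aside, what else can describe the saddle point?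

A: Charges and bond orders can. The charges are IAO charges and the bond orders are of Wiberg's kind, in the IAO basis, at B3LYP-D3(BJ)/def2-SVP. Nitrogen carries a charge of 0.29 e on N4 at the reactant end of the path and a charge of 0.18 e on N4 at the transition state. The oxygen carries a charge of -0.70 e on O7 at the reactant end of the path and a charge of -0.45 e on O7 at the transition state.

B: And the bond orders?

A: The saddle point has a C2-O7 bond order of 0.25 and a C1-N4 bond order of 0.32. Beside them stand a C5-C1 bond order of 1.45 and a C2-C5 bond order of 1.48.

B: How far have the two main bonds come?

A: C2-O7 has made 25% of its change in bond order, and C1-N4 has made 63% of its change in bond order. The two forming and breaking bonds have made 44% of their change in bond order on average, and C1-N4 is further along than C2-O7 at the transition state. By this measure the two bonds are less evenly matched in progress than the forecaster pictured.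

B: Where along the path does the transition state stand?

A: The blind forecast that the transition state would be central holds: the saddle point is central.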